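Start with the alkene `C/[CH:6]=[CH:3]/CC#N`: C6 carries a methyl group and C3 carries the cyanomethyl group. The other member uses `C/[CH:6]=[CH:3]/C1CCC1`, where a cyclobutyl ring stands on C3 and C6 keeps its methyl group. Both alkenes meet the same molecule, `C[C:8]#[N+:7][CH2-:5]`. In it, C5 is a methylene end with a formal negative charge, N7 has a formal positive charge, and C8 bears a methyl group. The reaction as drawn is `C[C:8]#[N+:7][CH2-:5].C/[CH:6]=[CH:3]/CC#N>>C[C:8]1=[N:7][CH2:5][C@@H:3](CC#N)[C@@H:6]1C`. C8-C6 forms, C5-C3 forms, and a ring closes through C8, N7, C5, C3 and C6. C3 gains a bond in this reaction, so the change sits directly on a reacting atom.

The forecaster reasoned that C5 should bond to the alkene carbon poorer in electrons. It reasoned that the cyano group would draw electron density out of the alkene through the methylene and make C3 more electrophilic. A cyclobutyl ring should donate mildly, and it should hinder the approach of C5 to C3 through its branching. The cyano group could also make a favorable electrostatic contact with the positively charged part of the other molecule. The forecaster concluded that the cyanomethyl member would have the lower barrier. The forecaster mistook the changed group, which stands directly on C3, for one remote from the forming bonds, and so reasoned that it should move the barrier only slightly.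

Energies are given in electronic energy at ωB97M-V/def2-TZVP//B3LYP-D3(BJ)/def2-SVP in the gas phase and a barrier is counted from the separated molecules, unless something else is named. The blind forecast that the cyanomethyl member would have the lower barrier holds: the barrier in electronic energy above the separated molecules at ωB97M-V/def2-TZVP//B3LYP-D3(BJ)/def2-SVP in the gas phase for the cyanomethyl member, 5.6 kcal/mol, is lower than that for the cyclobutyl member, 8.3 kcal/mol. In the calculation, the barrier in electronic energy above the separated molecules at ωB97M-V/def2-TZVP//B3LYP-D3(BJ)/def2-SVP in the gas phase of the cyclobutyl member lies 2.7 kcal/mol above that of the cyanomethyl member. On the size of that gap, the blind forecast of 1.5 kcal/mol for the gap by which the cyanomethyl member would lie below the other, both barriers taken in electronic energy above the separated molecules at ωB97M-V/def2-TZVP//B3LYP-D3(BJ)/def2-SVP in the gas phase, came out 1.2 kcal/mol too small, which counts as a hit.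

Now the transition states. The group stands on C3. The next bond to ask about is C5-C3. For this bond, C5-C3 at the transition state of the cyclobutyl member, 2.53 Å, is shorter than that bond at the transition state of the cyanomethyl member, 2.58 Å. At the other alkene carbon the new bond is C8-C6. There, C8-C6 at the transition state of the cyanomethyl member, 2.34 Å, is shorter than that bond at the transition state of the cyclobutyl member, 2.40 Å. Each member can also be read on its own: C8-C6 at the transition state of the cyanomethyl member, 2.34 Å, is shorter than C5-C3, 2.58 Å, and C8-C6 at the transition state of the cyclobutyl member, 2.40 Å, is shorter than C5-C3, 2.53 Å.

How far has each bond come, and what charge sits on the reacting atoms? By bond order is meant the Wiberg bond order in the IAO basis, by charge the IAO charge, at B3LYP-D3(BJ)/def2-SVP. At the transition state of the cyanomethyl member, C8-C6 and C5-C3 are about equally far along, and at the transition state of the cyclobutyl member, C8-C6 and C5-C3 are about equally far along. The transition state is early in both members. At the carbon that bonds to C6, the charge on C8 at the transition state of the cyclobutyl member, 0.05 e, is more negative than that at the transition state of the cyanomethyl member, 0.08 e. The two members are about the same in the charge on C5, the charge on C6 and the charge on C3, all at the transition state.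

Where does the step end? The reaction energy in electronic energy between the separate, relaxed molecules of the two sides at ωB97M-V/def2-TZVP//B3LYP-D3(BJ)/def2-SVP in the gas phase for the cyanomethyl member, -77.9 kcal/mol, and that for the cyclobutyl member, -77.4 kcal/mol, are about the same.

Does the C8-C6 distance at the transition state go along with the barrier?

In this pair the lower barrier in electronic energy above the separated molecules at ωB97M-V/def2-TZVP//B3LYP-D3(BJ)/def2-SVP in the gas phase goes with the shorter C8-C6 distance at the transition state.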